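`[cH:4]1[cH:2][n:8][n:5][cH:10][n:3]1.COB(OC)[CH:7]=[CH2:6]`

The six-membered ring holds three nitrogens. C10 stands between two of them, N3 and N5, and C2 has N8 on one side and the carbon C4 on the other. Each of these two ring carbons carries one hydrogen. On the other partner, C7 bears the boron atom with its two methoxy groups, and C6 is the methylene end of the double bond. The step as drawn runs `[cH:4]1[cH:2][n:8][n:5][cH:10][n:3]1.COB(OC)[CH:7]=[CH2:6]>>COB(OC)[C@@H:7]1[C@H:10]2[N:5]=[N:8][C@H:2]([CH:4]=[N:3]2)[CH2:6]1`. The step drawn here, read from left to right, is a Diels-Alder reaction of an azine with an alkene or allene.

Two bonds form, C2-C6 and C10-C7, and C6-C7 drops to a single bond. In the drawn product, N8-N5 and C4-N3 are double bonds. C10 and C2 are linked there by three bridges of two atoms each: N5 and N8, N3 and C4, C7 and C6. The boron group stays on C7.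

From these structures the forecaster reasoned that no bond would break in the step, so the path should run in one stage through one saddle. The forecaster mistook C10 for the most electrophilic carbon of the ring, which in this triazine is C4. It reasoned that C10-C7 would lead along the path and that C2-C6 would lag. The forecaster argued that the boronic ester would be only a modest electron donor, and it judged the barrier from that. The forecaster expected a central transition state in a step that would release energy while costing the ring its stabilization.

For the energies that come next, unless something else is named, barriers are counted from the complex of the two partners and given in electronic energy, in the gas phase, at B3LYP-D3(BJ)/def2-SVP. The bond orders are of Wiberg's kind, in the IAO basis. In the computed path, the distances to follow are C2-C6 and C10-C7, and at 25% of the stretch of the path in which the bonds change, the electronic energy at B3LYP-D3(BJ)/def2-SVP in the gas phase is 14.2 kcal/mol above the complex of the two partners, with C2-C6 at 2.40 Å (bond order 0.14), C10-C7 at 2.48 Å (0.11).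

Where does the transition state lie? The transition state lies at 54% of the stretch of the path in which the bonds change. The calculation gives a barrier of 21.8 kcal/mol at ωB97M-V/def2-TZVP//B3LYP-D3(BJ)/def2-SVP in the gas phase, in electronic energy, above the complex of the two partners. Beside it stands a barrier of 20.9 kcal/mol at B3LYP-D3(BJ)/def2-SVP in the gas phase, in electronic energy, above the complex of the two partners. The blind forecast of 21.0 kcal/mol for the barrier in electronic energy above the complex of the two partners at B3LYP-D3(BJ)/def2-SVP in the gas phase came out 0.1 kcal/mol too high, which counts as a hit. As for where that saddle sits, the blind forecast that the transition state would be central holds: early or late is judged here by the bond orders: on average the two forming bonds have come 43% of their way at the transition state (early under 40%, late over 60%), which makes it central; the place on the way, in per cent of the stretch, is a second measure.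

Do C2-C6 and C10-C7 change one after the other? C2-C6 reaches half of its change at 56% of the stretch of the path in which the bonds change, and C10-C7 reaches half of its change at 62% of that stretch. The blind forecast that C10-C7 would change before C2-C6 along the path has the numbers leaning against it: they put C2-C6 ahead, though not by enough on every measure for a firm call. On the shape of the path, the forecast that the path would run in one stage holds: the path runs in one stage.

Beyond the transition state, C2-C6 and C10-C7 remain the bonds to look at. At 74% of the stretch of the path in which the bonds change, the electronic energy at B3LYP-D3(BJ)/def2-SVP in the gas phase is 14.3 kcal/mol above the complex of the two partners, with C2-C6 at 1.82 Å (bond order 0.73), C10-C7 at 2.00 Å (0.61). From the point at 74% of that stretch the energy has 20.9 kcal/mol yet to fall to the minimum at the product end of the path. The step comes out with a -6.6 kcal/mol reaction energy at B3LYP-D3(BJ)/def2-SVP in the gas phase, in electronic energy, between the minima at the two ends of the path. On the same geometries the more reliable ωB97M-V/def2-TZVP gives this step a reaction energy of -12.9 kcal/mol.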